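Notes for later, so I can rebuild this step from the drawing alone. Start at the reactant end of the path, where every bond is still as drawn in the one starting molecule, and write out the whole step with its labels: `COc1ccc([S@@:8](=[O:7])[C@@H:4](C)[CH3:1])cc1>>COc1ccc([S:8][OH:7])cc1.C[CH:4]=[CH2:1]`. As drawn, from left to right, this step is a sulfoxide syn elimination.

What is there at the start? The reactant is `COc1ccc([S@@](=O)C(C)C)cc1`, a neutral molecule with no formal charges as drawn. S8 is the sulfur, and it carries three groups: the oxygen O7, drawn with a double bond; an aryl ring; and C4. The ring is a benzene ring with a methoxy group para to the sulfur. S8 is drawn with a defined configuration in the reactant. C4 is the central carbon of an isopropyl group: it bears one hydrogen, one unlabelled methyl group, the sulfur S8, and C1, which is the other methyl carbon. H1 is one of the three hydrogens on C1.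

Now walk along the reactant from the oxygen end: O7, then S8, then C4, then C1, then H1. The two ends of that chain are the atoms that get joined. H1-O7 forms. H1-C1 breaks. C4-S8 breaks. C1-C4 rises to a double bond, and S8-O7 drops to a single bond. So I count one bond formed and two broken, plus one carbon-carbon bond and the sulfur-oxygen bond that change their order, all in the same step.

Two molecules come out. One is the sulfenic acid `COc1ccc([S:8][OH:7])cc1`: S8 keeps the aryl ring and O7, and O7 now bears the former H1. The other is propene, `[CH2:1]=[CH:4]C`. In it C4 bears the unlabelled methyl group and its one hydrogen, and C1 is the methylene end of the double bond. C1 starts with three hydrogens and ends with two, and the sulfur on C4 is what C4 gives up. The methyl group on C4 and the aryl ring on S8, with its methoxy group, stay attached from end to end.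

A bond's progress is the share made of its change in Wiberg bond order from end to end of the path; the energies, electronic, in the gas phase, at B3LYP-D3(BJ)/def2-SVP, count from the minimum at the reactant end of the path. 22.9 kcal/mol up to the saddle point, +5.5 kcal/mol from end to end of the path. The saddle point has H1-O7 at 1.29 Å (bond order 0.40), H1-C1 at 1.33 Å (bond order 0.48) and C4-S8 at 2.48 Å (bond order 0.35). The 65 steps of its class, computed alike, have a median of 50% for how far the three forming and breaking bonds have come at the saddle point, and eight of ten lie between 49% and 52%; here it is 53% on the mean: this step lies at the upper edge of that span, within a point of its end. Up to a reaction energy of +1.2 kcal/mol, their median, these steps make up the half with the lower reaction energies, with saddle points at a median of 50%; the other half at 51%: within a point of each other: in this class the two halves do not part; this step is of the half with the higher reaction energies. Three classes computed alike, in the order of their median reaction energies, each with that median and with the median of how far the bonds have come at its saddle points: a hydroboration of an alkyne by a free monomeric borane, boron and hydrogen adding to one side over four centres, 52 steps: -48.6 kcal/mol, 28%; a 1,3-dipolar cycloaddition of an azide to an alkene, 470 steps: -20.4 kcal/mol, 35%; this step's class, 65 steps: +1.2 kcal/mol, 50%. A next step of this step's class has 2 points to allow for around the class's median: eight of ten or more of its steps keep within that. Oxidised sulfur needs a larger basis than def2-SVP. With the geometries unchanged, a better level, ωB97M-V/def2-TZVP, gives this step a barrier of 35.3 kcal/mol and a reaction energy of +14.3 kcal/mol. At ωB97M-V/def2-TZVP the median reaction energy for this step's class would be about +10 kcal/mol in place of +1.2 kcal/mol.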